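`C[C:7]1=[C:8](c2ccc(C#N)cc2)[CH2:5][S:3](=O)(=O)[CH2:4]1`

A methyl group on C7 and a para-cyanophenyl group on C8 stand next to the two methylene carbons C4 and C5, which hold the sulfone sulfur S3, in `C[C:7]1=[C:8](c2ccc(C#N)cc2)[CH2:5][S:3](=O)(=O)[CH2:4]1>>C[C:7]([C:8](c1ccc(C#N)cc1)=[CH2:5])=[CH2:4].O=[S:3]=O`.

The step drawn here, read from left to right, is a cheletropic loss of sulfur dioxide from a 3-sulfolene to a diene.

The molecule on the left is a five-membered ring made of one sulfur and four carbons. Its one carbon-carbon double bond lies between C7 and C8, and C4 and C5 each carry two hydrogens. The two oxygens on S3 are each doubly bonded to it, and S3 has four neighbours in all: C4, C5 and those two oxygens. On the benzene ring, the cyano group stands across from the bond to C8.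

The right side holds two separate molecules. One is sulfur dioxide, in which S3 has only its two oxygens as neighbours. The other is the diene, an open chain of four carbons running C4, C7, C8, C5, with a methylene end at each terminus and C7 and C8 as its inner carbons.

Two bonds are gone: C5-S3 breaks and C4-S3 breaks. No new connection between two atoms appears on the product side, and the new features are two double bonds. C5-C8 rises to a double bond, and C7-C4 rises to a double bond. C8-C7 drops to a single bond, the link between the two new double bonds.

By reaction energy is meant the difference between the separate, relaxed molecules of the two sides; the comparison is of electronic energies in the gas phase; both levels are run on one set of geometries, from B3LYP-D3(BJ)/def2-SVP.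

At B3LYP/def2-SVP this step's reaction energy is 3.0 kcal/mol; at B3LYP-D3(BJ)/def2-SVP it is 9.5 kcal/mol; the shift is +6.5 kcal/mol.

For this class (493 counted steps), the median shift is +7.6 kcal/mol and eight of ten fall between +6.3 kcal/mol and +10.1 kcal/mol; this step, one of those counted, lies inside that span.

As to a further step of the class, the reaction energy at B3LYP-D3(BJ)/def2-SVP is estimated as the one at B3LYP/def2-SVP plus 7.6 kcal/mol, usually to within 2.5 kcal/mol, as far as that span reaches from the median; that margin is on the change of level alone.

This step by the rule: 3.0 kcal/mol plus 7.6 kcal/mol comes to 10.6 kcal/mol, against 9.5 kcal/mol at B3LYP-D3(BJ)/def2-SVP, a gap of 1.1 kcal/mol, inside the margin.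

How often such an estimate holds was counted on some computed cases of the class; for further cases it may hold less often.

On the same geometries the more reliable ωB97M-V/def2-TZVP gives this step a reaction energy of +18.4 kcal/mol.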